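Which bond gets there first in this step, the one that forms or the one that breaks?

Here is the step as drawn; read it atom by atom: `CC[C:8](=[CH2:9])[CH2:5][B-:4](F)(F)[N+:3](C)=[CH2:6]>>CC[C:8]([CH2:9][CH2:6][N:3](C)[B:4](F)F)=[CH2:5]`. The step drawn here, read from left to right, is a transfer of the allyl group from boron to the imine carbon within the adduct of an allylborane with an imine, over a ring of six, giving an aminoborane.

Start on the left. C5 is a methylene carbon bonded to boron. Next to it stands C8, which carries the ethyl group and a double bond to the methylene end C9. B4 carries two fluorine atoms and is bonded to N3, and N3 carries a methyl group and a double bond to the methylene carbon C6. Formal charges? Minus on boron, plus on nitrogen.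

Now compare the right side. What has to change? C9-C6 forms and C5-B4 breaks. C8-C5 rises to a double bond, while C9-C8 and N3-C6 each drop to a single bond. Walk from C9 through C8, C5, B4, N3 and C6, and you have gone round all the reacting atoms.

So all of this has to happen, but does it happen in one go, or does an intermediate stand on the way? In the calculation, the path has a single stage. There is one saddle point to look at, then, and its ring of six reacting atoms is a chair.

How long are the two bonds there? The optimised structure has C9-C6 at 2.11 Å and C5-B4 at 1.77 Å at the transition state. For scale, you have C5-B4 measuring 1.64 Å at the reactant end of the path and C9-C6 measuring 1.55 Å at the product end of the path.

Lengths of different bonds are awkward to compare, so turn to bond orders. Bond orders are Wiberg bond orders in the IAO basis and charges are IAO charges, at B3LYP-D3(BJ)/def2-SVP. The saddle point has C9-C6 with a bond order of 0.43 at the transition state and C5-B4 with a bond order of 0.64. How far has each come? C9-C6 stands at 40% of its change in bond order, and C5-B4 stands at 24% of its change in bond order. There is the answer to our opening question: along the path C5-B4 lags behind C9-C6.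

Which bond does the motion across the saddle stretch? The calculation finds a single imaginary frequency of 300i cm-1, and C9-C6 makes up 87% of the stretching of the two forming and breaking bonds in the imaginary mode.

Where between reactant and product does this point lie? The two forming and breaking bonds have made 32% of their change in bond order on average at the transition state, and the saddle point is early.

Only now ask about energy. Unless the sentence names something else, read every energy as electronic energy with zero-point energy at ωB97M-V/def2-TZVP on geometries from B3LYP-D3(BJ)/def2-SVP in the gas phase and every barrier as measured from the reactant at its lowest located minimum. How high is the climb? The calculation gives a barrier of 6.8 kcal/mol in electronic energy with zero-point energy above the reactant at its lowest located minimum at ωB97M-V/def2-TZVP//B3LYP-D3(BJ)/def2-SVP in the gas phase.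

And where does the step end, once the aminoborane has formed? It closes with a reaction energy of -22.5 kcal/mol in electronic energy with zero-point energy between the reactant and the product, each at its lowest located minimum at ωB97M-V/def2-TZVP//B3LYP-D3(BJ)/def2-SVP in the gas phase.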